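On seeing the structures, the forecaster thought of a cycloaddition in which both new bonds would be made within one transition state. Partner A is `N#CC[N:2]=[N+:6]=[N-:5]`, which bears N2, N5 and N6, and partner B is `[CH:9]#[C:8]C(=O)OCC`, which bears C8 and C9. As drawn, N2 carries the cyanomethyl group and N5 is the free end of the chain of three nitrogen atoms. C8 carries the ethyl ester group and C9 carries a hydrogen atom. In the product, `CCOC(=O)[c:8]1[cH:9][n:5][n:6][n:2]1CC#N`, these atoms and N6 make up a five-membered ring, with the cyanomethyl group and the ester group on neighbouring ring atoms.

The forecaster reasoned that the ester group would polarise the triple bond and make the hydrogen-bearing carbon the electrophilic end. It mistook the free terminal nitrogen for the nucleophilic end of its partner, though in an azide that end is the substituted nitrogen. On that mistaken premise, the contact between the terminal nitrogen and the hydrogen-bearing carbon would be the electronically matched one, and the forecaster expected it to be the closer contact at the transition state. The forecaster expected the other contact, between the substituted nitrogen and the ester-bearing carbon, to be hampered by the two neighbouring groups and to stay the wider of the two. For the barrier, the forecaster reasoned that thermal additions of this type would have a considerable climb in the absence of a medium. It thought that the ester group would ease the climb, while the unfavourable pairing of the substituents in this orientation should take some of that help back. The forecaster argued that a ring closure releasing much energy should have forming bonds still distant from their final lengths, so that the transition state would be early.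

The geometry comes before the energies. For the bond to the ester-bearing carbon, the optimised saddle point has an N2-C8 distance of 2.18 Å at the transition state, against an N2-C8 distance of 1.37 Å at the product end of the path. The blind forecast of 2.32 Å for N2-C8 at the transition state was 0.14 Å too long, which counts as a hit. The contact at the hydrogen-bearing carbon is found with an N5-C9 distance of 2.15 Å, and the ring has an N5-C9 distance of 1.36 Å at the product end of the path. On this second length, the blind forecast of 2.15 Å for N5-C9 at the transition state was exactly right, which counts as a hit.

The height of the saddle point is the next question, and it needs a convention: energies are given in electronic energy at ωB97X-D/def2-TZVP//B3LYP-D3(BJ)/def2-SVP in the gas phase, unless something else is named, and a barrier is counted from the complex of the two partners. A first view splits the climb from the free molecules into parts: the 20.0 kcal/mol of electronic energy to distort partner A, the 7.6 kcal/mol of electronic energy to distort partner B and the electronic interaction energy of -18.4 kcal/mol between them add up to the barrier of 9.2 kcal/mol in electronic energy above the separated molecules at B3LYP-D3(BJ)/def2-SVP in the gas phase. Counted from the complex, the calculation gives a 23.6 kcal/mol barrier in electronic energy above the complex of the two partners at ωB97X-D/def2-TZVP//B3LYP-D3(BJ)/def2-SVP in the gas phase. Regarding this height, the blind forecast of 24.0 kcal/mol for the barrier in electronic energy above the complex of the two partners at ωB97X-D/def2-TZVP//B3LYP-D3(BJ)/def2-SVP in the gas phase was 0.4 kcal/mol too high, which counts as a hit. Beyond the saddle point the ring closes with a reaction energy of -73.8 kcal/mol in electronic energy between the minima at the two ends of the path at ωB97X-D/def2-TZVP//B3LYP-D3(BJ)/def2-SVP in the gas phase.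

What remains is where on the path the saddle point lies, and this is read from the electronic structure; the bond orders are of Wiberg's kind, in the IAO basis and the charges are IAO charges, at B3LYP-D3(BJ)/def2-SVP. The two contacts show an N2-C8 bond order of 0.26 at the transition state and an N5-C9 bond order of 0.32. Set against their values in the ring, the two forming bonds have made 22% of their change in bond order on average. The multiple bonds of the two partners keep an N6-N5 bond order of 2.12 and a C8-C9 bond order of 2.51. As to the position of the saddle point, the blind forecast that the transition state would be early holds: this is an early transition state.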